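Both paths start from the same two molecules, the diene `[CH:3]1=[CH:4]C[CH:1]=[CH:5]1` and the alkene partner `O=C/[CH:9]=[CH:8]/c1ccco1`. The diene is a ring of five carbons. Its double bonds C4-C3 and C5-C1 are joined through the single bond C3-C5, and the fifth ring atom, a methylene carbon, links C4 to C1. In the partner, C9 carries the aldehyde group, C8 carries the furan ring, and the double bond C9-C8 lies between them.

Which bonds change? The list is the same on both paths. Two new bonds form, C4-C9 and C1-C8. C3-C5 rises to a double bond, while C4-C3, C5-C1 and C9-C8 each drop to a single bond. No bond of the aldehyde group or the furan ring stands among those that change. The reacting atoms C4, C3, C5, C1, C8 and C9 form a ring of six atoms at the transition state, and in that transition state the aldehyde's carbonyl group is s-cis to the double bond C9-C8 on both paths. In the product, the methylene carbon bridges C4 and C1, and the remaining ring double bond lies between C3 and C5.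

Where, then, do the paths part? The bonds give no fork, and the names do. One path is exo and leads to `O=C[C@H:9]1[C@H:8](c2ccco2)[C@@H:1]2[CH:5]=[CH:3][C@H:4]1C2`. The other is endo and leads to `O=C[C@H:9]1[C@H:8](c2ccco2)[C@H:1]2[CH:5]=[CH:3][C@@H:4]1C2`. Both drawings join the same atoms in the same order, and they differ in the stereo marks at C4 and C1.

That fork opens several questions. How far has each path come at its transition state? How high does each barrier stand? Does a gap separate the two barriers, and what of the two products?

Take the progress along the paths. On the exo path, C4 meets C9 and C1 meets C8, and the endo path joins the same pairs of atoms under its own name. A measure is needed for how far a bond has come: the bond orders are of Wiberg's kind, in the IAO basis, at B3LYP-D3(BJ)/def2-SVP. Seen along each path, the transition state is central in both paths. Set side by side, the two paths are about the same in the mean share of their change in bond order that the two forming bonds have made, the share of its change in bond order that C4-C9 has made, the share of its change in bond order that C1-C8 has made and the synchronicity, all at the transition state.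

Now the height of the two saddle points. Energies are given in electronic energy at ωB97M-V/def2-TZVP//B3LYP-D3(BJ)/def2-SVP in the gas phase, unless something else is named, and a barrier is counted from the separated molecules. Each path has its own barrier, and the calculation sets them beside each other: the barrier in electronic energy above the separated molecules at ωB97M-V/def2-TZVP//B3LYP-D3(BJ)/def2-SVP in the gas phase on the endo path, 14.6 kcal/mol, and that on the exo path, 14.6 kcal/mol, are about the same.

Does a gap remain between the exo and endo saddle points? The barrier in electronic energy above the separated molecules at ωB97M-V/def2-TZVP//B3LYP-D3(BJ)/def2-SVP in the gas phase of the exo path and that of the endo path lie 0.0 kcal/mol apart, which counts as about the same. On the fork itself, the endo path and the exo path lie too close to name a winner.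

What of the two product sides, with their stereo marks at C4 and C1? For these, the reaction energy in electronic energy between the separate, relaxed molecules of the two sides at ωB97M-V/def2-TZVP//B3LYP-D3(BJ)/def2-SVP in the gas phase on the endo path, -24.2 kcal/mol, and that on the exo path, -24.1 kcal/mol, are about the same.

One question remains, on the method that produced the geometries of the two saddle points. It gives barriers of its own for the exo and endo paths. Here the calculation shows a barrier on the exo path of 9.9 kcal/mol in electronic energy above the separated molecules at B3LYP-D3(BJ)/def2-SVP in the gas phase. Beside it stands a barrier on the endo path of 10.1 kcal/mol in electronic energy above the separated molecules at B3LYP-D3(BJ)/def2-SVP in the gas phase. Set next to each other, the barrier in electronic energy above the separated molecules at B3LYP-D3(BJ)/def2-SVP in the gas phase on the endo path, 10.1 kcal/mol, and that on the exo path, 9.9 kcal/mol, are about the same.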